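The forecaster could see two drawn molecules, the product, the list of bonds that change, and the shape asked for: endo, s-cis, with the reacting atoms in a ring of six. It could see no energy, no distance and no bond order of the calculation.

What do the drawings show? Partner A is `[CH2:5]=[CH:8]/[CH:7]=[CH:6]/Br`, which bears C5, C6, C7 and C8, and partner B is `[CH2:2]=[CH:1]C(=O)N(C)C`, which bears C1 and C2. In partner A the bromine stands on C6, at one end of a chain of four carbons, and C5 is the methylene end at the other. In partner B the dimethylamide group stands on C1, and C2 is a methylene end. The product `CN(C)C(=O)[C@@H:1]1[CH2:2][CH2:5][CH:8]=[CH:7][C@@H:6]1Br` is a six-membered ring with bromine and the dimethylamide group on neighbouring carbons. Two bonds form, C5-C2 and C6-C1. C5-C8, C7-C6 and C2-C1 each drop to a single bond, while C8-C7 rises to a double bond.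

How high should the barrier be? The forecaster reasoned that the nitrogen lone pair feeds the carbonyl, so that the alkene of the amide would be a weaker acceptor than that of an ester or a ketone. It thought the bromine would pull electrons away from its carbon chain by induction, and it thought the bromine lone pairs would give a little back. The forecaster concluded that the barrier should come out on the upper side of what a cycloaddition of this kind usually asks.

How long should the two new bonds be at the saddle point? The forecaster argued that the two methylene ends would meet readily, since the carbon beta to the carbonyl should carry the greater coefficient. It expected that contact to be the tighter of the two. The other contact joins the two substituted carbons, and the forecaster expected it to be the longer one.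

Where on the path should the saddle point lie? The forecaster judged that both contacts would still be stretched beyond their product lengths, and that the ring closure should release a good deal of energy. It guessed an early transition state.

Now the geometry of the optimised saddle point. It has a single imaginary frequency of 466i cm-1, and the path runs in one stage. The contact between the methylene ends appears as a C5-C2 distance of 2.06 Å at the transition state. On this length, the forecast of 2.20 Å for C5-C2 was 0.14 Å too long, which counts as a hit. At the far end of the path the same pair of atoms shows a C5-C2 distance of 1.54 Å at the product end of the path.

The contact between the substituted carbons is next: the structure has a C6-C1 distance of 2.47 Å at the transition state. The forecast of 2.50 Å for C6-C1 was 0.03 Å too long, which counts as a hit. The closed ring ends with a C6-C1 distance of 1.55 Å at the product end of the path. In the motion across the saddle point, C5-C2 makes up 71% of the stretching of the two forming bonds in the imaginary mode.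

How far have the bonds changed? A convention is needed here: the bond orders are of Wiberg's kind, in the IAO basis and the charges are IAO charges, at B3LYP-D3(BJ)/def2-SVP. By that count C5-C2 has covered 47% of the way to its product bond order at the transition state, and C6-C1 has covered 27% of the way to its product bond order. Over the pair, the two forming bonds have made 37% of their change in bond order on average. As to the place of the saddle point on the path, the blind forecast that the transition state would be early holds: this is an early transition state.

What does it cost to get there? For the energies, the level is ωB97M-V/def2-TZVP//B3LYP-D3(BJ)/def2-SVP in the gas phase and the energies are given in electronic energy, unless something else is named; a barrier is counted from the separated molecules. The path computed for this step runs through the endo saddle point, though the exo one is lower in energy. The ring closure comes with a -48.7 kcal/mol reaction energy in electronic energy between the separate, relaxed molecules of the two sides at ωB97M-V/def2-TZVP//B3LYP-D3(BJ)/def2-SVP in the gas phase. At the level of the geometry the climb can be taken apart: the 19.2 kcal/mol of electronic energy to distort partner A, the 10.0 kcal/mol of electronic energy to distort partner B and the electronic interaction energy of -21.3 kcal/mol between them add up to the barrier of 7.9 kcal/mol in electronic energy above the separated molecules at B3LYP-D3(BJ)/def2-SVP in the gas phase. The two partners pay differently, for the electronic distortion energy of partner A at B3LYP-D3(BJ)/def2-SVP in the gas phase, 19.2 kcal/mol, is larger than that of partner B, 10.0 kcal/mol. The single-point energies on that geometry yield a barrier in electronic energy above the separated molecules at ωB97M-V/def2-TZVP//B3LYP-D3(BJ)/def2-SVP in the gas phase that comes to 15.4 kcal/mol. Against this number, the blind forecast of 19.0 kcal/mol for the barrier in electronic energy above the separated molecules at ωB97M-V/def2-TZVP//B3LYP-D3(BJ)/def2-SVP in the gas phase was 3.6 kcal/mol too high.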